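Before any energy, what sits on the reacting atoms of this step, `O=[c:9]1[o:6][n:4][c:2](-[c:5]2ccc(-c3ccccc3Cl)cc2)[o:7]1>>O=[C:9]=[O:6].Clc1ccccc1-c1cc[c:5]([N:4]=[C:2]=[O:7])cc1`? C2 belongs to a five-membered ring of C2, N4, O6, C9 and O7. Outside that ring, C2 bears an aryl group through C5, and opposite C5 this aryl ring carries a second benzene ring with a chlorine next to the link. N4 has C2 and O6 as neighbours, O7 stands between C2 and C9, and C9 also holds O6 and a carbonyl oxygen.

The step drawn here, read from left to right, is a loss of carbon dioxide from a dioxazolone to an isocyanate (the Lossen type).

The drawing settles what has to change: C5-N4 forms, while C5-C2, N4-O6 and C9-O7 break. So one bond forms and three break, and the aryl group ends up on N4. C9 leaves with O6 and the carbonyl oxygen as carbon dioxide, and C2, N4 and O7 make up the isocyanate group.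

The drawing gives no height, and a height belongs to a level. The saddle point and the minima on both sides were optimised at B3LYP-D3(BJ)/def2-SVP in the gas phase, and every other level here is a single point on those geometries. How high is the saddle point at each level? How far apart do the numbers lie? Barriers are counted from the reactant at its lowest located minimum; unless something else is named they are given in electronic energy, in the gas phase, at B3LYP-D3(BJ)/def2-SVP.

For this step the calculation gives a barrier of 42.2 kcal/mol in electronic energy above the reactant at its lowest located minimum at B3LYP-D3(BJ)/def2-SVP in the gas phase. The first single point brings a barrier of 41.0 kcal/mol in electronic energy above the reactant at its lowest located minimum at B3LYP-D3(BJ)/6-31G(d)//B3LYP-D3(BJ)/def2-SVP in the gas phase. The next one yields a barrier of 47.3 kcal/mol in electronic energy above the reactant at its lowest located minimum at M06-2X/6-311+G(d,p)//B3LYP-D3(BJ)/def2-SVP in the gas phase. Then comes a barrier of 49.9 kcal/mol in electronic energy above the reactant at its lowest located minimum at M06-2X/def2-TZVP//B3LYP-D3(BJ)/def2-SVP in the gas phase. The final single point comes out at a barrier of 46.7 kcal/mol in electronic energy above the reactant at its lowest located minimum at PBE0-D3(BJ)/def2-TZVP//B3LYP-D3(BJ)/def2-SVP in the gas phase.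

The two ends of the step call for the same scrutiny, so what does each level make of them? The starting figure is a reaction energy in electronic energy between the separate, relaxed molecules of the two sides at B3LYP-D3(BJ)/def2-SVP in the gas phase that comes to -40.9 kcal/mol. Beside it stands a reaction energy in electronic energy between the separate, relaxed molecules of the two sides at B3LYP-D3(BJ)/6-31G(d)//B3LYP-D3(BJ)/def2-SVP in the gas phase that comes to -35.7 kcal/mol. The next entry is a reaction energy in electronic energy between the separate, relaxed molecules of the two sides at M06-2X/6-311+G(d,p)//B3LYP-D3(BJ)/def2-SVP in the gas phase that comes to -41.5 kcal/mol. After that there is a reaction energy in electronic energy between the separate, relaxed molecules of the two sides at M06-2X/def2-TZVP//B3LYP-D3(BJ)/def2-SVP in the gas phase that comes to -39.4 kcal/mol. The series closes with a reaction energy in electronic energy between the separate, relaxed molecules of the two sides at PBE0-D3(BJ)/def2-TZVP//B3LYP-D3(BJ)/def2-SVP in the gas phase that comes to -36.5 kcal/mol.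

One question remains for the saddle point: how many kcal/mol separate each single point from the geometry's own level, and in which direction? For the first of them, set against B3LYP-D3(BJ)/def2-SVP, B3LYP-D3(BJ)/6-31G(d)//B3LYP-D3(BJ)/def2-SVP lowers the barrier, counted from the reactant at its lowest located minimum, by 1.1 kcal/mol, both in electronic energy in the gas phase. For the second, set against B3LYP-D3(BJ)/def2-SVP, M06-2X/6-311+G(d,p)//B3LYP-D3(BJ)/def2-SVP raises the barrier, counted from the reactant at its lowest located minimum, by 5.1 kcal/mol, both in electronic energy in the gas phase. In the third case, set against B3LYP-D3(BJ)/def2-SVP, M06-2X/def2-TZVP//B3LYP-D3(BJ)/def2-SVP raises the barrier, counted from the reactant at its lowest located minimum, by 7.7 kcal/mol, both in electronic energy in the gas phase. For the fourth, set against B3LYP-D3(BJ)/def2-SVP, PBE0-D3(BJ)/def2-TZVP//B3LYP-D3(BJ)/def2-SVP raises the barrier, counted from the reactant at its lowest located minimum, by 4.5 kcal/mol, both in electronic energy in the gas phase.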